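Student: My question is how this step runs, from the structures to the barrier: `[CH:9]#[N+:2][CH2-:4].CC[C:1](C=O)=[CH2:6]>>CC[C@@:1]1(C=O)[CH:9]=[N:2][CH2:4][CH2:6]1`

Tutor: Start with what the drawing shows, and take the two molecules one at a time. In `[CH:9]#[N+:2][CH2-:4]`, C9 is a terminal carbon that carries one hydrogen and is joined by a triple bond to N2, which bears a positive formal charge. N2 also holds C4, a methylene carbon with a negative formal charge. In `[CH2:6]=[C:1](C=O)CC`, C1 carries an ethyl group and an aldehyde group and is joined by a double bond to C6, a methylene end.

Two bonds form, C9-C1 and C4-C6, while C1-C6 drops to a single bond and C9-N2 drops to a double bond. C9 becomes bonded to the carbon that carries the two groups, and C4 becomes bonded to the methylene end. The drawn product `CC[C@@:1]1(C=O)[CH:9]=[N:2][CH2:4][CH2:6]1` holds a five-membered ring with one nitrogen atom in it. Its ring atoms are C1, C9, N2, C4 and C6, and the ethyl and aldehyde groups both stay on C1.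

As drawn, from left to right, this step is a 1,3-dipolar cycloaddition of a nitrile ylide to an alkene.

Along the path the bonds change in one stage. Two notes will help you read the numbers. For the energies, unless the sentence names something else, read every energy as electronic energy at B3LYP-D3(BJ)/def2-SVP in the gas phase and every barrier as measured from the complex of the two partners. For the bonds, by bond order is meant the Wiberg bond order in the IAO basis.

Now to the path, with your eyes on the two bonds that form. Look at C9-C1 and C4-C6: once 24% of the stretch of the path in which the bonds change lies behind, the electronic energy at B3LYP-D3(BJ)/def2-SVP in the gas phase has come to 4.9 kcal/mol above the complex of the two partners; C9-C1 measures 2.60 Å (bond order 0.12), C4-C6 measures 2.42 Å (0.22).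

Where does the transition state lie? The transition state comes at 29% of the stretch of the path in which the bonds change.

Is that transition state early or late? Early or late is judged here by the bond orders: on average the two forming bonds have come 21% of their way at the transition state (early under 40%, late over 60%), which makes it early; the place on the way, in per cent of the stretch, is a second measure.

How high does it stand? In the calculation the climb comes out as a barrier of 5.1 kcal/mol in electronic energy above the complex of the two partners at B3LYP-D3(BJ)/def2-SVP in the gas phase. Beside it stands a barrier of 7.3 kcal/mol in electronic energy above the complex of the two partners at ωB97M-V/def2-TZVP//B3LYP-D3(BJ)/def2-SVP in the gas phase.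

The transition state in the calculation has the s-cis shape: the non-reacting carbonyl group on C1 has its oxygen on the same side of its bond to C1 as the double bond C1-C6.

How far do C9-C1 and C4-C6 get along the stretch? Once 98% of the stretch of the path in which the bonds change lies behind, the electronic energy at B3LYP-D3(BJ)/def2-SVP in the gas phase has come to 50.4 kcal/mol below the complex of the two partners; C9-C1 measures 1.71 Å (bond order 0.85), C4-C6 measures 1.57 Å (0.98).

From the point at 98% of that stretch the energy has 10.5 kcal/mol yet to fall to the minimum at the product end of the path. The calculation gives a -60.9 kcal/mol reaction energy in electronic energy between the minima at the two ends of the path at B3LYP-D3(BJ)/def2-SVP in the gas phase. For steps of this kind the more reliable ωB97M-V/def2-TZVP puts the reaction energy about 8 kcal/mol lower than B3LYP-D3(BJ)/def2-SVP does, which would make it about -69 kcal/mol for this step.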